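On the board we have two separate molecules, a three-carbon alkene with a methyl group on its inner vinylic carbon and a carboxylic acid with a methyl group on its carbonyl carbon: `C[C:6](=O)[OH:8].C=[CH:2]C>>C=[C:2](C)[C:6](C)=O.[OH2:8]`. As drawn, C6-C2 forms, O8-H2 forms, C2-H2 breaks and C6-O8 breaks, and the reacting atoms close a ring of four atoms at the transition state. To fix our names, partner A is `C=[CH:2]C`, which bears H2 and C2, and partner B is `C[C:6](=O)[OH:8]`, which bears C6 and O8. For the alkene and the acid, at either end of the path the molecules lie side by side in one complex.

Bond by bond, the Wiberg order (IAO basis, at B3LYP-D3(BJ)/def2-SVP) at the reactant end of the path, then at the transition state, then at the product end: C6-C2 0.00, 0.42, 1.01; O8-H2 0.00, 0.38, 0.88; C2-H2 0.94, 0.40, 0.00; C6-O8 1.08, 0.50, 0.01.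

C2-H2 is the bond from the inner vinylic carbon to its one hydrogen, and C6-C2 joins that carbon to the acyl carbon. In the calculation, of the bonds that form or break, C2-H2, which breaks, has come furthest at the transition state, 58% of its change in bond order, and C6-C2, which forms, least, 41%.

The IAO charges on the named atoms, at B3LYP-D3(BJ)/def2-SVP, in e, again at the reactant end of the path, the transition state and the product end: C2 -0.10, -0.17, -0.02; H2 0.12, 0.29, 0.34; O8 -0.47, -0.60, -0.68; C6 0.54, 0.47, 0.38.

O8 is the hydroxyl oxygen of the acid, bonded to the carbonyl carbon on the reactant side and drawn in the water molecule on the product side. For the atoms of the four-membered ring, the largest shift toward negative charge among the named atoms on the way to the transition state is O8's: 0.13 e. H2 is the vinylic hydrogen, drawn on the alkene at the start and on the water oxygen at the close, and the largest shift toward positive charge among the named atoms on the way to the transition state is H2's: 0.17 e. For the alkene with its methyl group and its methylene end counted in, partner A as a whole bears a net charge of +0.15 e at the transition state: it has given up that much negative charge to the other partner.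

Reactant end of the path, transition state, product end: in that order, the sum of the Wiberg orders of the changing bonds that end at one atom: O8 (O8-H2 and C6-O8): 1.08, 0.88, 0.89, the transition state's neither the lowest nor the highest of the three by as much as 0.10; H2 (O8-H2 and C2-H2): 0.94, 0.78, 0.88, the transition state's the lowest of the three.

For this exchange of a vinylic hydrogen against an acetyl group, we arrive at a 74.1 kcal/mol barrier in electronic energy above the separated molecules at ωB97M-V/def2-TZVP//B3LYP-D3(BJ)/def2-SVP in the gas phase.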